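`C[C:6](=[O:2])[CH:9]=[C:1]=[O:3].FC(F)(F)[C:4]#[CH:8]>>C[c:6]1[o:2][c:4](C(F)(F)F)[cH:8][c:1](=[O:3])[cH:9]1`

`C[C:6](=[O:2])[CH:9]=[C:1]=[O:3].CC[C:4]#[CH:8]>>CC[c:4]1[o:2][c:6](C)[cH:9][c:1](=[O:3])[cH:8]1`

As drawn, from left to right, either reaction is a [4+2] cycloaddition of an alpha-oxoketene with an alkyne to a 4H-pyran-4-one.

The single change between the two structures is the group on C4 of the alkyne: a trifluoromethyl group in the trifluoromethyl member, an ethyl group in the ethyl member. This group sits directly on an atom that gains a new bond. The other alkyne carbon, C8, is a terminal carbon bearing one hydrogen in each member. The partner of either alkyne is the same alpha-oxoketene, an open chain in which the ketone carbon C6 bears a methyl group and is doubly bonded to O2. C6 is joined through C9, which bears one hydrogen, to the ketene carbon C1, itself doubly bonded to O3. In both reactions two bonds form: O2-C4 links the ketone oxygen to the substituted alkyne carbon, and C1-C8 links the ketene carbon to the terminal alkyne carbon. No bond breaks in either reaction. O2-C6 drops to a single bond, C9-C1 drops to a single bond, C6-C9 rises to a double bond, and the triple bond C4-C8 becomes a double bond. Each product is a six-membered ring holding one oxygen atom. On this ring, C1 carries O3 as a carbonyl oxygen, C6 carries the methyl group and C4 carries the varied group.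

A gap is called only where it is larger than 1.0 kcal/mol; both members' barriers are counted from the separated molecules; the barriers are told in electronic energy, in the gas phase; both levels are asked on one set of geometries, optimised at B3LYP-D3(BJ)/def2-SVP. The trifluoromethyl member comes to a barrier of 23.7 kcal/mol at M06-2X/def2-TZVP, the ethyl member to one of 20.9 kcal/mol; between the two lies a gap of 2.8 kcal/mol, the ethyl member being the lower. The barriers at ωB97M-V/def2-TZVP are 22.7 kcal/mol for the trifluoromethyl member and 20.1 kcal/mol for the ethyl member, a gap of 2.6 kcal/mol with the ethyl member as the lower. Between M06-2X/def2-TZVP and ωB97M-V/def2-TZVP the two barriers move by -1.0 kcal/mol (the trifluoromethyl member) and -0.8 kcal/mol (the ethyl member); the ethyl member's barrier less the trifluoromethyl member's makes a gap of -2.8 kcal/mol before the change and of -2.6 kcal/mol after, a move of 0.2 kcal/mol. With 333 pairs of 229 reactions of this class counted, the sizes of the moves have these medians: 0.9 kcal/mol for a barrier, 0.3 kcal/mol for a gap; for eight of ten gaps the move is 0.5 kcal/mol or less; where the gap is called at M06-2X/def2-TZVP, in 231 pairs, the order holds at ωB97M-V/def2-TZVP in 212, turns in none and is too close to call in 19; this pair is one of those counted. With a further pair of the class in view, what the gap is at M06-2X/def2-TZVP serves as the estimate at ωB97M-V/def2-TZVP, and 0.5 kcal/mol is what eight of ten keep within; the barriers themselves move at least twice as far: 0.9 kcal/mol in the median against 0.3 kcal/mol; how true either level is lies outside these numbers. This pair's own move of the gap, 0.2 kcal/mol, lies within the 0.5 kcal/mol of eight in ten; the order of the two holds, with the ethyl member the lower at M06-2X/def2-TZVP as at ωB97M-V/def2-TZVP.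

How often such an estimate holds was counted on some computed cases of the class; for further cases it may hold less often.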